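How far apart do two kinds of calculation put the barrier of this step, and what do I allow for on a next step of its kind? Start with the groups as drawn in `C[C:4](O)=[C:1](C)C.N[CH:8]=[O:5]>>C[C:4]1(O)[O:5][CH:8](N)[C:1]1(C)C`: C4 carries a hydroxyl group and a methyl group, C1 carries two methyl groups, and C8 carries an amino group and a hydrogen. Sorted by what happens to the bonds, this step stands with steps that start from two molecules, from a public data set, recomputed alike, in which likewise a carbon-carbon bond forms, a carbon-oxygen bond forms, a carbon-carbon double bond becomes a single bond and a carbon-oxygen double bond becomes a single bond. The class takes in which changing bonds share an atom and leaves out all else in a structure; in size the members go up to 10 non-hydrogen atoms. Now take the two molecules in turn. The left-hand molecule, `C[C:1](C)=[C:4](C)O`, is an enol: its hydroxyl group stands on C4, one end of the carbon-carbon double bond, and the other end, C1, bears no hydrogen. The right-hand molecule, `N[CH:8]=[O:5]`, is formamide, with C8 as its carbonyl carbon and O5 as its carbonyl oxygen. Two bonds form, C1-C8 and C4-O5. C4-C1 drops to a single bond, and C8-O5 drops to a single bond. At the saddle point C1, C8, O5 and C4 form a ring of four atoms. The product, `C[C:4]1(O)[O:5][CH:8](N)[C:1]1(C)C`, has a new ring of three carbons and one oxygen, with O5 as the ring oxygen. C4 now bears the hydroxyl group and the ring oxygen, C8 bears the amino group and the ring oxygen, and C1 bears its two methyl groups between C4 and C8. Counted from the separated molecules: electronic energies, gas phase, geometries from B3LYP-D3(BJ)/def2-SVP throughout. This step's barrier reads 45.2 kcal/mol at M06-2X/def2-TZVP and 43.2 kcal/mol at ωB97M-V/def2-TZVP, a move by -2.0 kcal/mol. The class's own record, 193 steps computed alike: a median move of -1.5 kcal/mol, eight of ten from -2.3 kcal/mol to -0.9 kcal/mol: this step lies inside that span. For a next step of this class computed alike: add the class's median to the barrier at M06-2X/def2-TZVP and allow for 0.8 kcal/mol: in eight of ten or more of these steps the sum lay that near the barrier at ωB97M-V/def2-TZVP. Left as it stands, this step's 45.2 kcal/mol at M06-2X/def2-TZVP lies 2.0 kcal/mol from its barrier at ωB97M-V/def2-TZVP; the sum with the median, 43.7 kcal/mol, is 0.5 kcal/mol off, within the allowance. This step is one of the 193 steps counted.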